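In the case discussed here, `N[c:4]1[cH:6][n:1][cH:8][n:9]1N>>N/[C:4]([CH:6]1[N:1]=[CH:8]1)=[N:9]\N`, an amino group sits on C4, a second amino group sits on N9, and C6 and C8 each bear one hydrogen. Steps of two public data sets, computed anew, with the same pattern of forming, breaking and order-changing bonds between the same elements make up its class. The reactant, `N[c:4]1[cH:6][n:1][cH:8][n:9]1N`, is an imidazole, a five-membered ring that runs C4, C6, N1, C8, N9 and back to C4. Its two ring nitrogens, N1 and N9, are both bonded to C8. C4 and N9 are neighbours in the ring, so the two amino groups stand on adjacent ring atoms. N1 carries no substituent. One of the amino groups therefore forms a nitrogen-nitrogen bond at N9, and the other forms a carbon-nitrogen bond at C4; both of these bonds appear unchanged in the drawings of the two ends. The hydrogens on C6 and C8 also stay where they are. The skeleton changes at two places: N9-C8 breaks, which opens the five-membered ring, and C8-C6 forms as a new bond between two carbons of the former ring. Four further bonds change their order. C4-C6 drops to a single bond, and C6-N1 drops to a single bond. N9-C4 rises to a double bond, and C8-N1 rises to a double bond. The product, `N/[N:9]=[C:4](\N)[CH:6]1[CH:8]=[N:1]1`, holds a new three-membered ring of C6, N1 and C8. C6 now bears its hydrogen, N1, C8 and the open-chain carbon C4, while C8 bears its hydrogen, C6 and N1. C4 bears its amino group, C6 and N9, and N9 bears its amino group and C4.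

Counted from the minimum at the reactant end of the path: electronic energies, gas phase, geometries from B3LYP-D3(BJ)/def2-SVP throughout. This step's barrier is 96.3 kcal/mol at M06-2X/def2-TZVP and 95.4 kcal/mol at ωB97M-V/def2-TZVP: it moves by -0.9 kcal/mol. In its class, 52 steps computed alike, the same change comes to -1.0 kcal/mol in the median and to between -1.5 kcal/mol and -0.6 kcal/mol in eight of ten: this step lies inside that span. Add the class's median to a barrier at M06-2X/def2-TZVP: in eight of ten or more of these steps the sum lay within 0.5 kcal/mol of the barrier at ωB97M-V/def2-TZVP; on a next step of the class allow for as much. On this step itself 96.3 kcal/mol with the median added gives 95.3 kcal/mol, 0.1 kcal/mol from the 95.4 kcal/mol at ωB97M-V/def2-TZVP: within that allowance; taken as it is, the barrier at M06-2X/def2-TZVP misses that at ωB97M-V/def2-TZVP by 0.9 kcal/mol; this step is one of the 52 steps counted.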